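In `COC(=O)[N-:2][N+:9](C)=[CH2:1].Fc1cc(F)cc([C:6]#[CH:8])c1>>COC(=O)[N:2]1[N:9](C)[CH2:1][C:6](c2cc(F)cc(F)c2)=[CH:8]1`, the methoxycarbonyl group stands on N2, the nitrogen drawn with the negative charge, and a methyl group stands on N9, which carries the positive charge. C1 is a bare methylene end, double-bonded to N9. On the alkyne, C6 carries the difluorophenyl ring, with a fluorine at both meta positions, and C8 is the terminal carbon with its hydrogen. As drawn, from left to right, this step is a 1,3-dipolar cycloaddition of an azomethine imine to an alkyne.

Two bonds form, C1-C6 and N2-C8, and they close a five-membered ring in the product. C1-N9 drops to a single bond, and C6-C8 is drawn there as a double bond. The saddle point and the minima on both sides were optimised at B3LYP-D3(BJ)/def2-SVP, and every other level discussed here is a single point on those geometries. How high is the barrier of this step at each level, and how far apart do the numbers lie? The level is B3LYP-D3(BJ)/def2-SVP in the gas phase, the energies are given in electronic energy and a barrier is counted from the separated molecules, unless something else is named.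

Three single points stand beside the geometry's own level. For the first of them, with B3LYP-D3(BJ)/def2-SVP as the reference, B3LYP/6-31G(d)//B3LYP-D3(BJ)/def2-SVP gives a barrier, counted from the separated molecules, that is 8.3 kcal/mol higher, in electronic energy in the gas phase. The second shares its basis set with the first and has another functional. For this second single point, with B3LYP-D3(BJ)/def2-SVP as the reference, M06-2X/6-31G(d)//B3LYP-D3(BJ)/def2-SVP gives a barrier, counted from the separated molecules, that is 1.8 kcal/mol higher, in electronic energy in the gas phase. The third differs from the second in its basis set alone. For this last one, with B3LYP-D3(BJ)/def2-SVP as the reference, M06-2X/6-311+G(d,p)//B3LYP-D3(BJ)/def2-SVP gives a barrier, counted from the separated molecules, that is 3.0 kcal/mol higher, in electronic energy in the gas phase.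

What are the barriers themselves? The geometry's own level gives a 4.9 kcal/mol barrier above the separated molecules, in electronic energy at B3LYP-D3(BJ)/def2-SVP in the gas phase. The first single point gives a 13.2 kcal/mol barrier above the separated molecules, in electronic energy at B3LYP/6-31G(d)//B3LYP-D3(BJ)/def2-SVP in the gas phase. The second brings a 6.7 kcal/mol barrier above the separated molecules, in electronic energy at M06-2X/6-31G(d)//B3LYP-D3(BJ)/def2-SVP in the gas phase. The series of barriers closes with a 7.9 kcal/mol barrier above the separated molecules, in electronic energy at M06-2X/6-311+G(d,p)//B3LYP-D3(BJ)/def2-SVP in the gas phase.

What separates the two ends of the step in energy? The geometry's own level has a reaction energy that comes to -66.8 kcal/mol between the separate, relaxed molecules of the two sides, in electronic energy at B3LYP-D3(BJ)/def2-SVP in the gas phase. The first single point has a reaction energy that comes to -58.5 kcal/mol between the separate, relaxed molecules of the two sides, in electronic energy at B3LYP/6-31G(d)//B3LYP-D3(BJ)/def2-SVP in the gas phase. The second has a reaction energy that comes to -68.4 kcal/mol between the separate, relaxed molecules of the two sides, in electronic energy at M06-2X/6-31G(d)//B3LYP-D3(BJ)/def2-SVP in the gas phase. The third completes the comparison with a reaction energy that comes to -63.2 kcal/mol between the separate, relaxed molecules of the two sides, in electronic energy at M06-2X/6-311+G(d,p)//B3LYP-D3(BJ)/def2-SVP in the gas phase.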